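`O=[c:7]1[o:5][c:2](-c2ccc(-c3ccco3)o2)[n:3][s:1]1`

The bonds in question are C2-O5 and S1-C7, in the reaction `O=[c:7]1[o:5][c:2](-c2ccc(-c3ccco3)o2)[n:3][s:1]1>>O=[C:7]=[O:5].c1coc(-c2ccc([C:2]#[N+:3][S-:1])o2)c1`. As drawn, from left to right, this step is a loss of carbon dioxide from a 1,3,4-oxathiazol-2-one to a nitrile sulfide. The reactant `O=[c:7]1[o:5][c:2](-c2ccc(-c3ccco3)o2)[n:3][s:1]1` is built on a five-membered ring of C7, O5, C2, N3 and S1, closed from S1 back to C7. C7 is a carbonyl carbon: it bears an oxygen outside the ring through a double bond and has O5 and S1 as its ring neighbours. C2 lies between O5 and N3, is joined to N3 by a double bond, and carries a furan ring through a carbon next to that furan's oxygen. This furan bears a second furan on its other carbon next to the oxygen, and a single bond links the two furan rings. S1 and N3 have two neighbours each and carry no substituent. C2-O5 breaks and S1-C7 breaks, which removes the five-membered ring. The product side holds no bond between atoms that stood apart in the reactant. One product, `O=[C:7]=[O:5]`, is carbon dioxide: C7 with double bonds to two oxygens, O5 and the carbonyl oxygen of the reactant. C7-O5 rises to a double bond. The other product, `c1coc(-c2ccc([C:2]#[N+:3][S-:1])o2)c1`, is the nitrile sulfide, an open chain running from the furan-bearing C2 through N3 to S1. C2-N3 rises to a triple bond. N3 bears a formal positive charge, and S1, now terminal, bears a formal negative charge. All energies are electronic energies in the gas phase; the two levels differ in how the energy is computed, not in the structures: the geometries are those of B3LYP-D3(BJ)/def2-SVP; each reaction energy is taken between the separate, relaxed molecules of the two sides. The reaction energy of this step is 13.1 kcal/mol at B3LYP-D3(BJ)/def2-SVP, 10.9 kcal/mol at B3LYP-D3(BJ)/def2-TZVP, a shift of -2.2 kcal/mol. In this class, with 261 steps counted, the shift has a median of -2.9 kcal/mol, eight of ten from -3.2 kcal/mol to -2.2 kcal/mol; this step is among those counted and lies at the upper end of that span. Given a further step of the class, the estimate of the reaction energy at B3LYP-D3(BJ)/def2-TZVP is the value at B3LYP-D3(BJ)/def2-SVP less 2.9 kcal/mol, allowing 0.7 kcal/mol (how far that span reaches from its median); such a margin covers the move from one level to the other and says nothing of the error left at the second. Worked on this step, 13.1 kcal/mol less 2.9 kcal/mol makes 10.2 kcal/mol, where B3LYP-D3(BJ)/def2-TZVP gives 10.9 kcal/mol, a gap of 0.7 kcal/mol, inside the margin. B3LYP-D3(BJ)/def2-TZVP puts this step's reaction energy too low: on the same geometries ωB97M-V/def2-TZVP gives +21.8 kcal/mol.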